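`Clc1ccccc1[C:6]1=[CH:4][CH2:8]O[CH2:3]1>>Clc1ccccc1-[c:6]1[cH:4][cH:8]o[cH:3]1.[H][H]`

`Cl[C:6]1=[CH:4][CH2:8]O[CH2:3]1>>Cl[c:6]1[cH:4][cH:8]o[cH:3]1.[H][H]`

As drawn, from left to right, either reaction is a loss of dihydrogen from a five-membered ring (a 1,4-elimination across the ring).

One group is the entire difference between these two: the 2-chlorophenyl member has a 2-chlorophenyl group on C6, and the chloro member has a chlorine atom on that carbon. The rest of the starting material is common to both. It is a five-membered ring of four carbons and one oxygen, with a double bond between C4 and C6. C8 and C3 are the two methylene carbons on either side of the oxygen; C8 is bonded to C4, and C3 to C6.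

In both members, two bonds break and one forms. The H8-C8 bond breaks, the C3-H3 bond breaks, and the new H8-H3 bond forms between the two hydrogens that have left the ring. Inside the ring, C8-C4 rises to a double bond, C6-C3 rises to a double bond, and C4-C6 drops to a single bond.

The changed group stays on C6. That carbon holds no hydrogen, and both of its ring bonds are among those redrawn. Its neighbour C3 gives up a hydrogen; C8, the other carbon that gives one up, lies two bonds from C6, through C4.

The products are dihydrogen and a furan: the 2-chlorophenyl member gives a furan with the 2-chlorophenyl group on C6, and the chloro member gives a furan with chlorine on C6.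

A gap is called only where it is larger than 1.0 kcal/mol; the zero of both barriers is the reactant at its lowest located minimum; both levels are asked on one set of geometries, optimised at B3LYP-D3(BJ)/def2-SVP; the barriers are told in electronic energy, in the gas phase.

The 2-chlorophenyl member comes to a barrier of 50.4 kcal/mol at B3LYP-D3(BJ)/def2-SVP, the chloro member to one of 52.6 kcal/mol; between the two lies a gap of 2.2 kcal/mol, the 2-chlorophenyl member being the lower.

At ωB97M-V/def2-TZVP the barrier is 53.1 kcal/mol for the 2-chlorophenyl member and 55.5 kcal/mol for the chloro member; the gap is 2.4 kcal/mol, and the lower barrier is the 2-chlorophenyl member's.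

From B3LYP-D3(BJ)/def2-SVP to ωB97M-V/def2-TZVP the 2-chlorophenyl member's barrier moves by +2.7 kcal/mol and the chloro member's by +2.9 kcal/mol; taken as the chloro member's barrier less the 2-chlorophenyl member's, the gap is +2.2 kcal/mol at B3LYP-D3(BJ)/def2-SVP and +2.4 kcal/mol at ωB97M-V/def2-TZVP, a move of 0.2 kcal/mol.

Among 213 counted pairs that 178 reactions of the class form, the median size of a barrier's move is 2.7 kcal/mol, that of a gap's move 0.1 kcal/mol; 0.3 kcal/mol or less holds for eight of ten gaps; counted over the 60 pairs whose gap is called at B3LYP-D3(BJ)/def2-SVP: the same order at ωB97M-V/def2-TZVP in 56, the other order in none, too close to call in 4; this pair is one of those counted.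

Where a further pair of the class comes in, the gap at B3LYP-D3(BJ)/def2-SVP carries over to ωB97M-V/def2-TZVP as it is, within 0.3 kcal/mol in eight cases of ten; a barrier by itself moves by 2.7 kcal/mol in the median, at least twice as far as a gap (0.1 kcal/mol); these numbers leave aside how near either level comes to the truth.

Here the gap moves by 0.2 kcal/mol and so lies within the 0.3 kcal/mol that eight of ten keep; the pair's order holds: the 2-chlorophenyl member has the lower barrier at B3LYP-D3(BJ)/def2-SVP and at ωB97M-V/def2-TZVP.

How often such an estimate holds was counted on some computed cases of the class; for further cases it may hold less often.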